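Student: Looking only at `[H]/N=[C:1](/C)[N:4](N)[C:5](=O)[N:6](C)C`, how would somebody estimate the way it splits into `[H]/N=C(/C)N(C)C` and `NN=C=O`, and how close does such an estimate come?

Tutor: Let us take it in the order in which a mind would take it. The forecaster pictured the step as a shift of the amidine carbon from one urea nitrogen to the other. Read the drawn structures beside that thought. In the reactant C1 is bonded to N4, the nitrogen that carries the amino group. The carbonyl carbon C5 bridges N4 and N6, the nitrogen that carries two methyl groups. In the products C1 is bonded to N6, and the fragment with N4 and C5 has left as a molecule of its own. The labelled reaction is `[H]/N=[C:1](/C)[N:4](N)[C:5](=O)[N:6](C)C>>[H]/N=[C:1](/C)[N:6](C)C.N[N:4]=[C:5]=O`. The reacting atoms C1, N4, C5 and N6 close a ring of four atoms at the transition state.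

Now the reasoning toward the guesses. The forecaster reasoned that N6 would act as a good nucleophile toward C1, which it thought to be the electrophilic carbon of the amidine, but it was mistaken about N6, since a urea nitrogen shares its lone pair with the carbonyl and is a poor nucleophile. It reasoned that the amino group on N4 would help the departing fragment on its way. Against this help, the forecaster argued that two strong bonds would have to lengthen inside a tight four-centre arrangement, and that the departing fragment would give back only some stabilisation. From this balance it guessed the height of the barrier. For the geometry, the forecaster expected the migrating carbon to lie roughly midway between the two nitrogens, and it expected the breaking bond to N4 to be slightly longer than the forming bond to N6. The forecaster judged that bond making and bond breaking would be balanced, so it expected a central transition state.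

Then the calculation, beginning with the geometry of the ring. For the new bond, the optimised saddle point has an N6-C1 distance of 1.78 Å at the transition state, against an N6-C1 distance of 1.38 Å at the product end of the path. The blind forecast of 1.92 Å for N6-C1 at the transition state was 0.14 Å too long, which counts as a hit. The bond that C1 gives up starts from an N4-C1 distance of 1.43 Å at the reactant end of the path, and the saddle point shows an N4-C1 distance of 1.96 Å at the transition state. On this second distance, the forecast of 1.98 Å for N4-C1 was 0.02 Å too long, which counts as a hit. The third bond of the ring, N6-C5, goes from an N6-C5 distance of 1.37 Å at the reactant end of the path to an N6-C5 distance of 1.52 Å at the transition state. The motion across the saddle point belongs to a single imaginary frequency of 405i cm-1.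

How far has each bond come in electronic terms? A word on definitions is needed here: the charges are IAO charges and the bond orders are of Wiberg's kind, in the IAO basis, at B3LYP-D3(BJ)/def2-SVP. By that count N6-C1 has made 47% of its change in bond order at the transition state, and N4-C1 has made 64% of its change in bond order. For the urea bond, N6-C5 has made 32% of its change in bond order. At the transition state, N4-C1 is further along than N6-C5. On average the three forming and breaking bonds stand at 48% of their change in bond order at the transition state. Regarding where the saddle point lies along the path, the blind forecast that the transition state would be central holds: the transition state is central.

What remains is the height of the climb. For the energies, the level is M06-2X/def2-TZVP//B3LYP-D3(BJ)/def2-SVP in the gas phase and the energies are given in electronic energy, unless something else is named; a barrier is counted from the minimum at the reactant end of the path. The products lie at a reaction energy of 17.0 kcal/mol in electronic energy between the minima at the two ends of the path at M06-2X/def2-TZVP//B3LYP-D3(BJ)/def2-SVP in the gas phase. For the climb itself the calculation finds a barrier in electronic energy above the minimum at the reactant end of the path at M06-2X/def2-TZVP//B3LYP-D3(BJ)/def2-SVP in the gas phase that comes to 52.9 kcal/mol. As to that height, the blind forecast of 37.0 kcal/mol for the barrier in electronic energy above the minimum at the reactant end of the path at M06-2X/def2-TZVP//B3LYP-D3(BJ)/def2-SVP in the gas phase was 15.9 kcal/mol too low.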